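The forecaster thought at once of a hydrogen shift between neighbours in the ring. Let us put the structures on the board and follow that thought. The reactant is `N[c:4]1[cH:7][cH:6][c:9](O)[nH:2]1`, a five-membered ring with an amino group on C4, a hydroxyl group on C9 and the ring nitrogen N2 between those two carbons. With labels the whole step reads `N[c:4]1[cH:7][cH:6][c:9](O)[nH:2]1>>N[C+:4]1[CH:7]=[C-:6][C@H:9](O)[NH:2]1`. H6 starts on C6. C6-H6 breaks and C9-H6 forms, and the three atoms H6, C6 and C9 make up the small ring of the transition state. In the product as drawn, C9 carries four single bonds, to the hydroxyl group, to the former H6, to N2 and to C6. C6 bears a formal negative charge and C4 a formal positive charge.

Now the reasoning from the structures alone. The forecaster reasoned that the product gives up the cyclic stabilization of the reactant ring. It reasoned further that C6 would be left as a divalent, carbene-like carbon, and that the amino group on C4 would steady it only from a distance through C7. The forecaster concluded that both costs should be paid in this one step. The forecaster assumed that the reverse migration of hydrogen onto such a carbon would need almost nothing, so the forward barrier was expected to lie just above the reaction energy. From the same argument the forecaster inferred that the transition state should look like the product. The hydrogen was expected to sit close to C9 already, while its bond to C6 was expected to be stretched.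

We turn to the geometry. At the start the calculation gives C6-H6 at 1.09 Å at the reactant end of the path, and at the other end C9-H6 at 1.11 Å at the product end of the path. Between these two, the saddle point of the calculation shows C9-H6 at 1.27 Å and C6-H6 at 1.42 Å at the transition state. As for the course of the path, the path has a single stage.

How far has each bond come at that point? A word on conventions before we answer: bond orders are Wiberg bond orders in the IAO basis and charges are IAO charges, at B3LYP-D3(BJ)/def2-SVP. For the new bond the calculation gives a C9-H6 bond order of 0.52 at the transition state, and for the old one a C6-H6 bond order of 0.36. Expressed as progress, C9-H6 has made 58% of its change in bond order, and C6-H6 has made 63% of its change in bond order. On the two of them as a pair, the two forming and breaking bonds have made 60% of their change in bond order on average. The calculation also gives a synchronicity of 0.96 at the transition state.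

What does the migrating hydrogen carry with it? The calculation gives H6 with a charge of 0.13 e at the reactant end of the path and then H6 with a charge of 0.19 e at the transition state. For the carbon it leaves we find C6 with a charge of -0.29 e at the reactant end of the path and then C6 with a charge of -0.37 e at the transition state.

Only now do we ask for the height of the climb, and for that we need the convention of our energies: unless something else is named, an energy here is an electronic energy at M06-2X/def2-TZVP on geometries from B3LYP-D3(BJ)/def2-SVP in the gas phase, and a barrier is counted from the minimum at the reactant end of the path. For this hydrogen shift the calculation gives a barrier of 67.4 kcal/mol in electronic energy above the minimum at the reactant end of the path at M06-2X/def2-TZVP//B3LYP-D3(BJ)/def2-SVP in the gas phase. For the whole step it gives a reaction energy of 51.1 kcal/mol in electronic energy between the minima at the two ends of the path at M06-2X/def2-TZVP//B3LYP-D3(BJ)/def2-SVP in the gas phase. At this level the barrier lies further above the reaction energy than the forecaster expected, so the reverse migration needs more than was assumed.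

Now we go through the guesses one by one. On the energy: the blind forecast of 78.0 kcal/mol for the barrier in electronic energy above the minimum at the reactant end of the path at M06-2X/def2-TZVP//B3LYP-D3(BJ)/def2-SVP in the gas phase came out 10.6 kcal/mol too high. On the place of the saddle point along the path: the blind forecast that the transition state would be late holds: the transition state is late. On the forming bond: the blind forecast of 1.22 Å for C9-H6 at the transition state came out 0.05 Å too short, which counts as a hit. On the breaking bond: the forecast of 1.40 Å for C6-H6 came out 0.02 Å too short, which counts as a hit.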